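`CO/[CH:8]=[CH:7]/[CH:5]=[CH:2]/C.N#C[C:1]#[CH:3]`

A methoxy group stands on C8 and a methyl group on C2, the two ends of the diene in `CO/[CH:8]=[CH:7]/[CH:5]=[CH:2]/C.N#C[C:1]#[CH:3]>>CO[C@@H:8]1[CH:7]=[CH:5][C@H:2](C)[CH:3]=[C:1]1C#N`, and a cyano group stands on C1 of the alkyne, whose other end, C3, bears one hydrogen.

The step drawn here, read from left to right, is a Diels-Alder reaction with an alkyne as the dienophile.

What is each molecule? The diene is a chain of four carbons, C8, C7, C5 and C2, with double bonds at C7-C8 and C2-C5, joined by the single bond C5-C7. Both double bonds are drawn trans. C8 and C2 each bear one hydrogen beside their groups, and C7 and C5 each bear one hydrogen and no other group. The alkyne is a chain of three carbons that ends in nitrogen: C3 and C1 share a triple bond, and the cyano group, with its own carbon-nitrogen triple bond, is attached at C1.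

Which atoms join? The two ends of the diene meet the two ends of the triple bond, and two bonds form. C2-C3 forms between the carbon with the methyl group and the carbon with the hydrogen. C8-C1 forms between the carbon with the methoxy group and the carbon with the cyano group.

What becomes of the bonds already present? C7-C8 drops to a single bond, and so does C2-C5. C5-C7 rises to a double bond. C3-C1, a triple bond in the alkyne, drops to a double bond. No bond breaks and no atom is lost.

What is new in the product? It has a six-membered carbon ring with two double bonds, C5-C7 and C3-C1. C8 now bears the methoxy group and a hydrogen, C2 the methyl group and a hydrogen, each with a defined configuration as drawn. The methoxy and cyano groups stand on neighbouring ring atoms.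

In this class two molecules meet at the saddle point; level, geometries and harmonic frequencies: B3LYP-D3(BJ)/def2-SVP; ideal gases, 298.15 K, 1 atm each; barriers count from the separated molecules.

The Gibbs free energy of activation is the electronic barrier plus the changes in zero-point energy and thermal enthalpy, plus the entropy term, which is minus the temperature times the change in entropy.

The barrier goes from 9.3 kcal/mol in electronic energy to 22.1 kcal/mol in free energy: by +12.8 kcal/mol.

Two molecules become one unit at the saddle point, so free motion turns into vibration: the entropy term alone comes to +12.4 kcal/mol.

In the 78 reactions counted for this class the median correction is +12.2 kcal/mol, four in five from +11.3 kcal/mol to +12.6 kcal/mol; here it lies over that range.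

For a further reaction of the class: its electronic barrier plus 12.2 kcal/mol, margin 0.9 kcal/mol: enough in at least four of five counted reactions.

This reaction's own sum, 21.5 kcal/mol, misses the computed 22.1 kcal/mol by 0.6 kcal/mol: inside the margin; the margin is the longer of that range's two sides from the median, so a reaction beyond the end nearer the median can still lie inside it. On the same geometries the more reliable ωB97M-V/def2-TZVP gives this step an electronic barrier of 16.7 kcal/mol.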